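`[H]/N=[C:6]([CH:8]=O)\[C:3](N)=[C:2](/C)N`

Student: How does the formyl group get from C6 to C2 in this molecule, and how high is the climb?

Start with what the drawing shows. The reactant is `[H]/N=[C:6]([CH:8]=O)\[C:3](N)=[C:2](/C)N`. C6 is an imine carbon, doubly bonded to a nitrogen that bears a hydrogen, and it carries the formyl carbon C8. Its neighbour C3 bears an amino group and is doubly bonded to C2, which carries a methyl group and a second amino group. The chain of interest is thus C6, C3, C2, with C8 hanging on one end. The product is `C[C:2](N)([CH:8]=O)[C:3](N)=[C:6]=N`. There C8 sits on C2, which has four single bonds, to the methyl group, the amino group, the formyl carbon and C3. Two bonds do the main work: C2-C8 forms and C6-C8 breaks. C3-C2 drops to a single bond, and C3-C6 rises to a double bond. The reacting atoms C2, C3, C6 and C8 make up a ring of four atoms at the transition state.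

What would one expect from the structures alone? The forecaster reasoned that a carbon group shifting across three centres has no easy orbital route, so the barrier should be high. It reasoned that the two amino groups and the empty orbital of the aldehyde carbon should ease the bridged arrangement. The forecaster thought the product would lie above the reactant, so the transition state should come late on the path. The forecaster pictured C8 bridging both sites at once, so that the two bonds should change together and the path should run in a single stage.

Now to the calculation, with its conventions named once: the level is B3LYP-D3(BJ)/def2-SVP in the gas phase and the energies are given in electronic energy, unless something else is named; a barrier is counted from the minimum at the reactant end of the path. For the bonds, the bond orders are of Wiberg's kind, in the IAO basis and the charges are IAO charges.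

Follow C8 along the path and watch its two contacts, the one to C2 and the one to C6. The place to look is the top of the profile, where C8 sits between its two partners: at 69% of the stretch of the path in which the bonds change the electronic energy at B3LYP-D3(BJ)/def2-SVP in the gas phase is 54.4 kcal/mol above the minimum at the reactant end of the path, with C2-C8 at 1.70 Å (bond order 0.70), C6-C8 at 1.73 Å (0.63). That top is the saddle point, and the calculation gives a 54.4 kcal/mol barrier in electronic energy above the minimum at the reactant end of the path at B3LYP-D3(BJ)/def2-SVP in the gas phase. A single-point energy on the same geometry gives a 53.1 kcal/mol barrier in electronic energy above the minimum at the reactant end of the path at ωB97M-V/def2-TZVP//B3LYP-D3(BJ)/def2-SVP in the gas phase. On the height: the blind forecast of 40.0 kcal/mol for the barrier in electronic energy above the minimum at the reactant end of the path at B3LYP-D3(BJ)/def2-SVP in the gas phase came out 14.4 kcal/mol too low. On the place of the saddle point: the blind forecast that the transition state would be late does not hold: judged by how far the bond changes have come, the transition state is central.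

Next look at the far end of the stretch, where the question is what remains of the contact between C8 and C6, and how the energy stands there: at 99% of the stretch of the path in which the bonds change the electronic energy at B3LYP-D3(BJ)/def2-SVP in the gas phase is 34.8 kcal/mol above the minimum at the reactant end of the path, with C2-C8 at 1.54 Å (bond order 0.91), C6-C8 at 2.34 Å (0.10).

Two matters remain. On the sequence of the two bonds: the blind forecast that the two bonds would change together along the path has the numbers leaning against it: the bond orders at the saddle point put the forming of C2-C8 ahead of the breaking of C6-C8, though the lead is not large enough on every measure for a firm call. On the shape of the path: the forecast that the path would run in one stage holds: the path runs in one stage.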